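The step `C([C@@H]1O[C@@H]([C@@H](O)[C@H]1O)n1c([nH]c(=O)cc1[CH:1]=[O:7])=O)O.C1CC[N:4](/[CH:3]=[CH:2]\C)[C@@H]1[C:5](=O)[OH:6]>>OC[C@H]1[C@H](O)[C@@H]([C@@H](n2c(cc(=O)[nH]c2=O)[C@H:1]([C@H:2](/[CH:3]=[N+:4]2\CCC[C@H]2[C:5](=O)[O-:6])C)[OH:7])O1)O` makes two bonds, C1-C2 and O7-H6, and breaks one, H6-O6. The change drawn is an addition of a proline enamine to an aldehyde. In the substrate, C1 is the aldehyde carbon, double-bonded to O7. In the propanal proline enamine, C2 and C3 share a double bond, N4 on C3 is part of the proline ring, and the carboxylic acid group on that ring holds H6 on O6. In the product, C3-C2 becomes single, N4-C3 rises to a double bond and O7-C1 falls to a single bond. The product carries a positive formal charge on N4 and a negative one on O6. How high is the saddle point for these changes? And which number does "the barrier" mean once the kind of energy and the zero of the count are varied?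

A convention comes first: the measure is gas-phase electronic energy, from the isolated molecules, unless noted. A neural network potential named OrbMol v2 supplied both geometries and energies. For this step the computation finds a barrier of 6.4 kcal/mol in electronic energy above the separate molecules. Electronic energy is the bare kind; what becomes of the barrier in free energy? In the treatment of low modes after Grimme, each vibration's entropy lies between that of a harmonic oscillator and that of a free rotor, the softer the vibration the closer to the rotor, while zero-point energy and enthalpy stay harmonic. The same saddle point then carries a barrier of 23.4 kcal/mol in free energy (Grimme's treatment of low modes, 1 atm and 298 K) above the isolated molecules. Put as a shift, free energy instead of electronic energy lifts the barrier from the separated molecules by 17.0 kcal/mol. The barrier comes from one initial conformer.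

From where is the barrier counted? Two partners offer two zeros: the molecules apart, or the pair that they form. The electronic barrier is 4.4 kcal/mol higher from the complex of the two partners than from the separated molecules. The second zero gives a barrier of 10.8 kcal/mol in electronic energy above the partners' complex. The free-energy counterpart is a barrier of 12.4 kcal/mol in free energy above the complex of the two partners.

This step shows a -2.7 kcal/mol reaction energy in electronic energy from start to end of the path (counted from the reactants' complex, not from the separate molecules). The potential was fitted to ωB97M-V with def2-TZVPD. A fit to DFT on steps of this kind lowered the energy of the saddle point by three tenths of a kcal/mol. Zero-point energy is missing from the electronic energies, while a hydrogen moves in this step.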